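Start with the drawing, `CO[C:9](=[O:4])[N:3](C)[SiH3:1]>>CO/[C:9]([O:4][SiH3:1])=[N:3]\C`. On the left, Si1 sits on N3, and N3 also carries a methyl group and is joined to C9. C9 carries a methoxy group and the doubly bonded O4. On the right, the silyl group sits on O4, and N3 keeps its methyl group but is now doubly bonded to C9. The methoxy group stays on C9 on both sides. So Si1-O4 forms and Si1-N3 breaks, while C9-O4 drops to a single bond and N3-C9 rises to a double bond. The step drawn here, read from left to right, is a 1,3-shift of a silyl group from nitrogen to oxygen.

The forecaster pictured silicon bridging N3 and O4. It reasoned that silicon would take up a lone pair of the carbonyl oxygen before it let go of nitrogen. The forecaster expected Si1-O4 to change before Si1-N3 for that reason. The forecaster argued that the bridged structure would cost energy through lost conjugation at nitrogen. It also reasoned that the oxygen affinity of silicon would lower that cost. The methoxy group should help too, as the carbon-oxygen double bond gave way to the carbon-nitrogen one. The forecaster assumed that the two silyl forms would be close in energy, and that the transition state would sit roughly midway between them. It expected a single passage over one saddle, with no intermediate on the way.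

Now follow the path from the reactant end, with Si1 as the atom to watch. The level is B3LYP-D3(BJ)/def2-SVP in the gas phase and the energies are given in electronic energy, unless something else is named; a barrier is counted from the minimum at the reactant end of the path. The bond orders are of Wiberg's kind, in the IAO basis. Take Si1 and its two neighbours, O4 and N3: at 2% of the stretch of the path in which the bonds change the electronic energy at B3LYP-D3(BJ)/def2-SVP in the gas phase is 2.6 kcal/mol above the minimum at the reactant end of the path, with Si1-O4 at 2.50 Å (bond order 0.09), Si1-N3 at 1.80 Å (0.78).

Where does the transition state lie? The transition state lies at 52% of the stretch of the path in which the bonds change. The blind forecast that the transition state would be central holds: judged by how far the bond changes have come, the transition state is central.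

Do Si1-O4 and Si1-N3 change together or one after the other? The forecast that Si1-O4 would change before Si1-N3 along the path has the numbers leaning in its favour: they put Si1-O4 ahead, though not by enough on every measure for a firm call. Si1-O4 is half changed at 45% of the stretch of the path in which the bonds change, and Si1-N3 is half changed at 53% of that stretch.

How high is the top of the climb? The calculation gives a 19.8 kcal/mol barrier in electronic energy above the minimum at the reactant end of the path at B3LYP-D3(BJ)/def2-SVP in the gas phase. Beside it stands a 17.6 kcal/mol barrier in electronic energy above the minimum at the reactant end of the path at ωB97M-V/def2-TZVP//B3LYP-D3(BJ)/def2-SVP in the gas phase. The blind forecast of 26.0 kcal/mol for the barrier in electronic energy above the minimum at the reactant end of the path at B3LYP-D3(BJ)/def2-SVP in the gas phase lies 6.2 kcal/mol over the calculated value. As for the shape of the path, the blind forecast that the path would run in one stage holds: the path runs in one stage.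

Si1 is the atom to watch again on the other side of the saddle: at 75% of the stretch of the path in which the bonds change the electronic energy at B3LYP-D3(BJ)/def2-SVP in the gas phase is 17.0 kcal/mol above the minimum at the reactant end of the path, with Si1-O4 at 1.79 Å (bond order 0.61), Si1-N3 at 2.26 Å (0.25). The point at 75% of that stretch is not the path's end: its energy stands 3.8 kcal/mol above the minimum at the product end of the path. The calculation finds a reaction energy in electronic energy between the minima at the two ends of the path at B3LYP-D3(BJ)/def2-SVP in the gas phase that comes to 13.2 kcal/mol. At this level, the two silyl forms lie further apart in energy than the forecaster assumed.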